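`COc1cccc([N:1]=[N+:4]=[N-:8])c1.C[C:5]#[C:7]Br`

I need two new bonds, N1-C5 and N8-C7, as drawn in `COc1cccc([N:1]=[N+:4]=[N-:8])c1.C[C:5]#[C:7]Br>>COc1cccc(-[n:1]2[n:4][n:8][c:7](Br)[c:5]2C)c1`. Nothing has to break outright. C5 and C7 stay joined, as do N4 and N8. I look at the partners one at a time. The azide `COc1cccc([N:1]=[N+:4]=[N-:8])c1` carries its aryl ring on N1, and N8 is the free end of the chain. The alkyne `C[C:5]#[C:7]Br` has a methyl group on C5 and bromine on C7. The two ends of the chain have to reach the two ends of the triple bond. The product ring has five atoms: three nitrogens and two carbons.

But C5 and C7 are different carbons, and they can swap partners. Then the new bonds are N1-C7 and N8-C5, as in `COc1cccc([N:1]=[N+:4]=[N-:8])c1.C[C:5]#[C:7]Br>>COc1cccc(-[n:1]2[n:4][n:8][c:5](C)[c:7]2Br)c1`. I keep the two routes apart by name. The bromo-bearing carbon at terminal nitrogen path ends in `COc1cccc(-[n:1]2[n:4][n:8][c:7](Br)[c:5]2C)c1`, with C7 bound to N8 and C5 bound to N1. The bromo-bearing carbon at substituted nitrogen path ends in `COc1cccc(-[n:1]2[n:4][n:8][c:5](C)[c:7]2Br)c1`, with C7 bound to N1 and C5 bound to N8. Same atoms, same ring, different neighbours.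

Now I write down what is open. How long are the forming bonds at each transition state? How high is each barrier? Can one route be named over the other? Does either new bond run ahead of its partner?

I take the bromo-bearing carbon at terminal nitrogen path to begin with. Which of its two new bonds is the shorter at the transition state? N8-C7 at the transition state of the bromo-bearing carbon at terminal nitrogen path, 2.15 Å, is shorter than N1-C5, 2.29 Å. I put the same question to the bromo-bearing carbon at substituted nitrogen path. N8-C5 at the transition state of the bromo-bearing carbon at substituted nitrogen path, 2.16 Å, is shorter than N1-C7, 2.25 Å.

Now I need the heights. The level is ωB97M-V/def2-TZVP//B3LYP-D3(BJ)/def2-SVP in the gas phase and the energies are given in electronic energy, unless something else is named; a barrier is counted from the separated molecules. I set the two routes side by side, and the barrier in electronic energy above the separated molecules at ωB97M-V/def2-TZVP//B3LYP-D3(BJ)/def2-SVP in the gas phase on the bromo-bearing carbon at terminal nitrogen path, 21.4 kcal/mol, and that on the bromo-bearing carbon at substituted nitrogen path, 21.3 kcal/mol, are about the same. I want the gap as its own number. The barrier in electronic energy above the separated molecules at ωB97M-V/def2-TZVP//B3LYP-D3(BJ)/def2-SVP in the gas phase of the bromo-bearing carbon at substituted nitrogen path and that of the bromo-bearing carbon at terminal nitrogen path lie 0.1 kcal/mol apart, which counts as about the same. Can I name one route? The bromo-bearing carbon at substituted nitrogen path and the bromo-bearing carbon at terminal nitrogen path lie too close to name a winner.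

That leaves the transition states themselves. By bond order is meant the Wiberg bond order in the IAO basis, by charge the IAO charge, at B3LYP-D3(BJ)/def2-SVP. Which bond has come further on each route? N8-C7 and N1-C5 are about equally far along at the transition state of the bromo-bearing carbon at terminal nitrogen path. N8-C5 and N1-C7 are about equally far along at the transition state of the bromo-bearing carbon at substituted nitrogen path. And where does each saddle point stand along its whole path? The transition state is early in both paths.

Next I go to N1, the nitrogen with the aryl ring. The charge on N1 at the transition state of the bromo-bearing carbon at terminal nitrogen path, -0.19 e, and that at the transition state of the bromo-bearing carbon at substituted nitrogen path, -0.18 e, are about the same. Then I read the two alkyne carbons in turn. I find a charge of -0.21 e on C7 at the transition state of the bromo-bearing carbon at terminal nitrogen path and a charge of 0.00 e on C5. The other route has a charge of -0.19 e on C7 at the transition state of the bromo-bearing carbon at substituted nitrogen path and a charge of -0.03 e on C5.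

What about the two products? The reaction energy in electronic energy between the separate, relaxed molecules of the two sides at ωB97M-V/def2-TZVP//B3LYP-D3(BJ)/def2-SVP in the gas phase on the bromo-bearing carbon at substituted nitrogen path, -72.4 kcal/mol, is higher than that on the bromo-bearing carbon at terminal nitrogen path, -74.7 kcal/mol. One more pair of barriers remains for me to read. The barrier in electronic energy above the separated molecules at B3LYP-D3(BJ)/def2-SVP in the gas phase on the bromo-bearing carbon at terminal nitrogen path, 16.1 kcal/mol, and that on the bromo-bearing carbon at substituted nitrogen path, 15.4 kcal/mol, are about the same.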